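Let us put on the board what the forecaster could see, and what not. It could see two drawings. One shows the reactant `C=[N:8][CH:5](C)[CH:3](N)[O:1]C`. The other shows the product `C=[N:8][CH:3](N)[CH:5](C)[O:1]C`. It could also see the list of bonds that change, and the method and medium. It saw no number at all.

We read the drawings ourselves. In the reactant, C5 carries a methyl group and the imine nitrogen N8, and its neighbour C3 carries an amino group and the methoxy oxygen O1. In the product the two substituents have changed places. Four bonds are involved: C3-N8 forms, C5-O1 forms, C3-O1 breaks, C5-N8 breaks. The carbon-carbon bond between C3 and C5 is drawn on both sides. The reacting atoms C3, C5, N8 and O1 make a ring of four atoms at the transition state.

Now the forecast. The forecaster pictured both migrating atoms bridging both carbons at once, with four partial bonds that should be alike in strength. It reasoned that four electrons shared over so small a ring could not find good overlap everywhere, so the barrier should be large. It thought that the lone pair of the amino group would ease the departure of the oxygen, and that the lone pair of the imine nitrogen might help its own migration. The forecaster judged this help to be limited, and it expected the barrier to be only partly relieved by it. The forecaster argued that both sides put two heteroatoms on one carbon and should be stabilised alike, so the energy change should be small. It concluded that the transition state should be central. It expected the breaking bond to nitrogen and the forming bond to oxygen at the methyl-bearing carbon to be stretched to one and the same long distance.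

We turn to the geometry of the saddle point. The calculation gives C3-N8 at 2.30 Å and C5-O1 at 1.98 Å and C3-O1 at 2.20 Å and C5-N8 at 2.15 Å at the transition state. On the two bonds to oxygen: C5-O1 at the transition state, 1.98 Å, is shorter than C3-O1, 2.20 Å.

How much bonding is there in each of these four contacts? A word on definitions before we answer: the charges are IAO charges and the bond orders are of Wiberg's kind, in the IAO basis, at B3LYP-D3(BJ)/def2-SVP on the data set's geometries. For the forming pair the calculation finds that the bond order of C5-O1 at the transition state, 0.35, is larger than that of C3-N8, 0.17. For the breaking pair it finds that the bond order of C3-O1 at the transition state, 0.18, is smaller than that of C5-N8, 0.32. The partial bonds are thus less alike in strength than the forecaster expected, with those at C5 stronger than those at C3. Set against reactant and product, C3-O1 has made 83% of its change in bond order at the transition state, and C5-N8 has made 68% of its change in bond order. On the forming side, C5-O1 has made 35% of its change in bond order, and C3-N8 has made 16% of its change in bond order. At C3, at the transition state, C3-O1 is further along than C3-N8. At C5, at the transition state, C5-O1 is less advanced than C5-N8. The calculation also gives an overall figure: on average the four forming and breaking bonds stand at 51% of their change in bond order at the transition state.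

Where does the charge sit in the four-membered ring? The calculation places O1 with a charge of -0.57 e and N8 with a charge of -0.41 e. The two carbons come out as C3 with a charge of 0.16 e and C5 with a charge of 0.07 e.

Now we need energies, and a convention for them: what follows is electronic energy at B3LYP-D3/TZVP in the gas phase wherever nothing else is named, with each barrier counted from the reactant as the data set optimised it on its own. The RGD1 data set reports no path followed from this saddle point at a DFT level; it assigned the saddle point to this reaction with a trained classifier; the energies, at B3LYP-D3/TZVP, are the set's own, and the bond orders and charges are ours, at B3LYP-D3(BJ)/def2-SVP on the set's geometries. For the forward direction the calculation gives a barrier of 77.5 kcal/mol in electronic energy at B3LYP-D3/TZVP in the gas phase (above the reactant as the data set optimised it on its own). Between the two sides it gives a reaction energy of 4.7 kcal/mol in electronic energy at B3LYP-D3/TZVP in the gas phase (between the molecules of the two sides, each as the data set optimised it on its own). For the way back it gives a 72.8 kcal/mol reverse barrier in electronic energy at B3LYP-D3/TZVP in the gas phase (above the product as the data set optimised it on its own).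

That leaves the verdicts, item by item. On the position of the saddle point: the blind forecast that the transition state would be central holds: this is a central transition state. On the forming bond at C5: the blind forecast of 2.05 Å for C5-O1 at the transition state was 0.07 Å too long, which counts as a hit. On the breaking bond at C5: the forecast of 2.05 Å for C5-N8 was 0.10 Å too short, which counts as a hit. On the height of the barrier: the blind forecast of 55.0 kcal/mol for the barrier in electronic energy at B3LYP-D3/TZVP in the gas phase (above the reactant as the data set optimised it on its own) was 22.5 kcal/mol too low.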